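`C[C@@H](N)C(=O)[NH:8]c1nc([C:7](C)=[O:9])c(-c2cncc(N)c2)s1.[IrH+:3]<-1<-2<-3<-45(<-[cH]6[cH]4[cH]1[cH-]2[cH]63)<-[NH2:5]CC[N:1]5S(=[O:6])(=O)C`

Begin with what stays the same on both sides of the step: the alanine amide on the thiazole ring, the aminopyridine ring on that same thiazole, the carbon ring on the metal, and the methylsulfonyl group on N1. Now take the whole step in view: `C[C@@H](N)C(=O)[NH:8]c1nc([C:7](C)=[O:9])c(-c2cncc(N)c2)s1.[IrH+:3]<-1<-2<-3<-45(<-[cH]6[cH]4[cH]1[cH-]2[cH]63)<-[NH2:5]CC[N:1]5S(=[O:6])(=O)C>>C[C@@H](N)C(=O)[NH:8]c1nc([C@H:7](C)[OH:9])c(-c2cncc(N)c2)s1.[Ir+:3]<-1<-2<-3<-45([NH:5]CC[N:1]5S(=[O:6])(C)=O)<-[cH]5[cH]4[cH]3[cH-]1[cH]25`. The neural network potential OrbMol v2 provided the energies and geometries. Arrows in the drawing mark ligand atoms that lend electrons to the metal, and neighbouring carbons with arrows are held side-on as one unit. The charges drawn on the metal and on its ring cancel, and the complex is neutral.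

What sits on the metal? At the start Ir3 bears cyclopentadienyl and a mesylated ethylenediamine. Besides these, Ir3 carries H3 and N5 carries H5, while on the other partner the acetyl group on the thiazole ring holds C7 and O9. At the start and at the end the two drawn molecules form one complex. Which atoms move? By the drawing, C7-H3 and O9-H5 form, and Ir3-H3 and N5-H5 break. What happens here is a transfer of two hydrogens, one from iridium and one from nitrogen, to a carbonyl group. Look also at the bystanders: the amide nitrogen on the thiazole ring carries H8, and O6 belongs to the sulfonyl group on N1. In the end drawing C7 is a stereocentre, with methyl, thiazole, O9 and H3 around it.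

The drawing leaves some things open. How far has each hydrogen gone at the top of the step? Ir3-H3 is 1.58 Å at the start and 1.87 Å at the transition state. N5-H5 is 1.02 Å at the start and 1.20 Å at the transition state. At the transition state the hydride lies nearer to carbon than to the metal but still bridges both, and the proton is on the move. The angle N5-H5-O9 measures 167° at the saddle. The saddle-point length of O9-H5 is left out, as the method fixes it less well. And after the top? C7-H3 moves from 1.22 Å in the transition state to 1.10 Å at the end, and at the end O9-H5 comes to 0.97 Å. Does the carbonyl stretch along the way? O9-C7 goes from 1.22 Å through 1.33 Å in the transition structure to 1.42 Å. What does the metal do with its nitrogens? Ir3-N5 measures 2.08 Å in the transition structure, against 2.13 Å at the start and 1.93 Å at the end. Ir3-N1 is 2.13 Å at the start, 2.06 Å in the transition state and 2.03 Å at the end. Do H8 and O6 stay in touch? At the start the contact H8···O6 is 2.2 Å, at the transition state 2.1 Å, at the end 2.2 Å.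

Now turn to the energies. OrbMol v2 was fitted to ωB97M-V/def2-TZVPD; a small network taught at this level on similar steps corrected the electronic energies. Zero-point energy is not part of the electronic energies, while a hydrogen moves in this step. The measure is gas-phase electronic energy, from the starting form. You climb a 24.0 kcal/mol barrier. The barrier counts from one conformer and arrangement of the partners, and a lower one may exist. And where does the step finish? The step ends 4.8 kcal/mol above its start, which leaves 19.2 kcal/mol for the reverse step.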